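A: What happens to the atoms in this step, `[H]/N=[CH:2]/[N:1](C)[CH:9]=[O:6]>>[H]/N=[CH:2]/[O:6]/[CH:9]=[N:1]/C`?

B: Begin with what is drawn around the reacting atoms. N1 is a nitrogen with three carbon neighbours: a methyl group, C2 and C9. C2 bears one hydrogen and a double bond to a terminal imine nitrogen, which carries a hydrogen of its own. C9 bears one hydrogen and the double bond to O6: a formyl group on N1. Neither side of the reaction carries a formal charge. The bonds that change in this step: a carbon-oxygen bond forms, a carbon-nitrogen bond breaks, a carbon-nitrogen single bond becomes a double bond and a carbon-oxygen double bond becomes a single bond; the members of its class, steps that start from one molecule, drawn from two public data sets and recomputed here, share this pattern. The class takes in which changing bonds share an atom and leaves out all else in a structure; in size the members go up to 10 non-hydrogen atoms.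

Here the four reacting atoms are N1, C2, C9 and O6. C2-O6 forms and N1-C2 breaks. In the same step, N1-C9 rises to a double bond and C9-O6 drops to a single bond. At the saddle point N1, C2, O6 and C9 form a ring of four atoms. The product is an open chain with O6 as its new bridge: O6 bears C2 and C9 through single bonds, C2 bears O6 where it bore N1, C9 bears a double bond to N1, and N1 now has two carbon neighbours, C9 and the methyl group.

The two barriers told here count from the minimum at the reactant end of the path; in this class one molecule passes through the saddle point; all at B3LYP-D3(BJ)/def2-SVP, geometries and harmonic frequencies too, as an ideal gas at 298.15 K and 1 atm. The Gibbs free energy of activation is the electronic barrier plus the changes in zero-point energy and thermal enthalpy, plus the entropy term, which is minus the temperature times the change in entropy. This step's barrier: 61.5 kcal/mol in electronic energy, 58.9 kcal/mol in free energy; the correction is -2.6 kcal/mol. One molecule keeps its translation and nearly all its rotation: the entropy term alone comes to -0.1 kcal/mol. The class is counted over 111 steps: their median correction is -2.3 kcal/mol, and four in five of them fall between -3.1 kcal/mol and -1.1 kcal/mol; the step told here lies inside that range. To estimate a further step of this class, take 2.3 kcal/mol off its electronic barrier and expect to be within 1.2 kcal/mol, as for at least four in five counted steps. For this step the median correction gives 59.2 kcal/mol, the computed barrier 58.9 kcal/mol: a gap of 0.3 kcal/mol, inside the margin.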